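In `C=[CH:2][N:5](O)C[CH:4]=[O:6]>>C=[CH:2][O:6][C@H:4]1C[N:5]1O` the bonds to be made are N5-C4 and C2-O6, and the bond to be broken is N5-C2. A class means here the same pattern of bonds that form, break or change their order, between the same elements; its members are steps of two public data sets, computed anew. The reactant `C=[CH:2][N:5](O)C[CH:4]=[O:6]` is a small open chain of four carbons, one nitrogen and two oxygens, with no ring and no formal charge. At its centre stands N5, a neutral nitrogen with three substituents: a hydroxyl group, a vinyl group attached through C2, and a methylene group that leads on to the aldehyde carbon C4. C2 carries one hydrogen and is joined by a carbon-carbon double bond to the terminal methylene of the vinyl group; that double bond is drawn on both sides of the reaction and is absent from the list of bonds that change. C4 carries one hydrogen and is doubly bonded to O6, the aldehyde oxygen. The step therefore takes the vinyl group from nitrogen to oxygen: N5-C2 breaks and the new C2-O6 bond joins C2 to O6. C4-O6 drops to a single bond, and N5-C4 forms. At the saddle point the reacting atoms C2, N5, C4 and O6 form a ring of four atoms. The hydroxyl group on N5 and the methylene carbon between N5 and C4 keep their bonds throughout. The product `C=[CH:2][O:6][C@H:4]1C[N:5]1O` has a new three-membered ring made of N5, C4 and that methylene carbon. In this ring N5 bears the hydroxyl group, and C4, drawn with a defined configuration, bears one hydrogen and O6, which now carries the vinyl group. The geometries come from B3LYP-D3(BJ)/def2-SVP; the barriers, electronic energies in the gas phase, count from the minimum at the reactant end of the path. This step's barrier is 79.7 kcal/mol at B3LYP/def2-SVP and 79.3 kcal/mol at B3LYP-D3(BJ)/def2-SVP: it moves by -0.4 kcal/mol. For that change the class's median is -0.3 kcal/mol over 96 steps computed alike; eight of ten lie between -1.0 kcal/mol and +0.2 kcal/mol; this step lies inside that span. The class's median move, -0.3 kcal/mol, is small: what counts on a next step of this class computed alike is the allowance: the barrier at B3LYP/def2-SVP with the median added came within 0.7 kcal/mol of the barrier at B3LYP-D3(BJ)/def2-SVP in eight of ten or more of these steps. This step's own sum, 79.4 kcal/mol, misses its barrier at B3LYP-D3(BJ)/def2-SVP by 0.1 kcal/mol: within the allowance; without the median added the miss is 0.4 kcal/mol; this step is itself among the 96 steps counted.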